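`COC(=O)[C:6]1=[CH:4][C@@H:7]2[C@@H]([N+](=O)[O-])[C@H](C)[C@H:8]1[O:1][C:3]2=O`

Which bonds have to be made and broken, and where do C7-C3 and C8-O1 stand among them? Read the labels off the reaction: `COC(=O)[C:6]1=[CH:4][C@@H:7]2[C@@H]([N+](=O)[O-])[C@H](C)[C@H:8]1[O:1][C:3]2=O>>COC(=O)[C:6]1=[CH:8][C@@H](C)[C@H]([N+](=O)[O-])[CH:7]=[CH:4]1.O=[C:3]=[O:1]`.

The step drawn here, read from left to right, is a retro-Diels-Alder loss of carbon dioxide from the bicyclic adduct of a 2-pyrone and an alkene.

What is the reactant? It is a bicycle with C7 and C8 as its bridgeheads, each carrying one hydrogen. Three bridges of two atoms join them. One is C4 and C6, with a double bond between them, and C6, bound directly to C8, bears the methyl ester group. Another is the carbonyl carbon C3 with the ring oxygen O1, where C3 is bound to C7 and O1 to C8. The third is a pair of saturated carbons: the one bearing the nitro group is bound to C7, and the one bearing the methyl group is bound to C8.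

What has to break? C7-C3 breaks, and C8-O1 breaks. What has to form? The drawing marks no new connection between atoms. O1-C3 rises to a double bond, and with the carbonyl oxygen on C3 this gives carbon dioxide, the second product. In the other product, a six-membered carbocycle, C7-C4 rises to a double bond, C6-C8 rises to a double bond, and C4-C6 drops to a single bond. The diene runs C7, C4, C6, C8, with the ester group on its inner carbon C6.

The structures are the gas-phase ones throughout, and a solvent model is laid on them in single-point calculations; the zero of every barrier is the reactant at its lowest located minimum; the level is B3LYP-D3(BJ)/def2-SVP throughout, and the kind of energy is electronic.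

This step's barrier is 32.5 kcal/mol in the gas phase and 32.4 kcal/mol in a conductor-like polarizable continuum model of toluene, and the shift is -0.1 kcal/mol.

Looking at all 400 counted steps of this class, this change of medium moves the barrier by -0.9 kcal/mol in the median; -1.2 kcal/mol to -0.3 kcal/mol covers eight of ten steps; this step, itself counted, lies above that span.

With a further step of the class in view, take 0.9 kcal/mol off the value in the gas phase, and the result estimates that step's barrier in the conductor-like model of toluene; that estimate has a margin of 0.6 kcal/mol, the farthest that the span runs from its median; the margin is as wide as the shift scatters in the class and says nothing of a model's accuracy; more than half of the median shift is margin here (0.6 kcal/mol of 0.9 kcal/mol): the direction carries to a further step, the size much less so.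

Taking this step as the case, 32.5 kcal/mol less 0.9 kcal/mol is 31.6 kcal/mol; the calculation in the conductor-like model of toluene gives 32.4 kcal/mol; the gap, 0.8 kcal/mol, lies outside the margin; had nothing been taken off, only 0.1 kcal/mol would lie between the two: this step is served better without the rule.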